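A: The forecaster saw the structures, the bonds that change, the level and the medium. It saw no number of the calculation: no barrier, no length, no bond order. The step as drawn is `CO[B:6](OC)[C@@H:5]1[CH:9]=[CH:1][CH:2]=[C:8]1C(F)F>>CO[B:6](OC)[C@H:9]1[CH:5]=[C:8](C(F)F)[CH:2]=[CH:1]1`.

B: What does that drawing give you?

A: As drawn, from left to right, this step is a [1,5]-sigmatropic shift of a boryl group around a cyclopentadiene ring.

B: Read the ring for me.

A: It has five carbons. C5 carries B6, and B6 carries two methoxy groups. C8 carries the difluoromethyl group. The ring double bonds are C9-C1 and C2-C8. In the product B6 is bonded to C9, and the ring double bonds are C5-C8 and C1-C2.

B: So what has to change?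

A: B6-C5 breaks and B6-C9 forms. C5-C8 and C1-C2 each rise to a double bond, while C9-C1 and C2-C8 each drop to a single bond.

B: What picture came from the structures alone?

A: The forecaster pictured a bridged transition state with boron above the ring edge between C5 and C9. It reasoned that boron would share its empty p-orbital with the ring's pi system and gain from partial bonding to both carbons at once.

B: And the methoxy groups?

A: The forecaster argued that they would donate lone-pair density into boron and raise the barrier somewhat. It judged that the migration should still be fairly easy.

B: What about the difluoromethyl group?

A: The forecaster thought that it would stay on a doubly bonded carbon throughout, so the step should be close to thermoneutral. Such a step should have a nearly symmetric transition state. The forecaster expected both bonds to boron to be stretched beyond a normal single bond. It therefore expected a central transition state with the old bond B6-C5 slightly shorter than the new bond B6-C9.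

B: Now the calculation. How high is the climb?

A: Here the level is ωB97M-V/def2-TZVP//B3LYP-D3(BJ)/def2-SVP in the gas phase, energies are told in electronic energy and a barrier is measured from the reactant at its lowest located minimum, save where something else is named. The calculation gives a 16.4 kcal/mol barrier above the reactant at its lowest located minimum, in electronic energy at ωB97M-V/def2-TZVP//B3LYP-D3(BJ)/def2-SVP in the gas phase. The blind forecast of 17.0 kcal/mol for the barrier in electronic energy above the reactant at its lowest located minimum at ωB97M-V/def2-TZVP//B3LYP-D3(BJ)/def2-SVP in the gas phase proved 0.6 kcal/mol too high, which counts as a hit.

B: Is the saddle point a true one?

A: It has a single imaginary frequency of 400i cm-1.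

B: Take the bond that breaks.

A: The path starts with B6-C5 measuring 1.61 Å at the reactant end of the path, and the optimised saddle point has B6-C5 measuring 1.81 Å at the transition state. The forecast of 1.93 Å for B6-C5 proved 0.12 Å too long, which counts as a hit.

B: And the bond that forms?

A: The path ends with B6-C9 measuring 1.61 Å at the product end of the path, and the saddle point has B6-C9 measuring 1.84 Å at the transition state. The forecast of 1.98 Å for B6-C9 proved 0.14 Å too long, which counts as a hit.

B: What do the two ring carbons that trade the boron carry?

A: By bond order is meant the Wiberg bond order in the IAO basis, by charge the IAO charge, at B3LYP-D3(BJ)/def2-SVP. The old carbon has a charge of -0.27 e on C5 at the reactant end of the path and a charge of -0.21 e on C5 at the transition state. The new carbon has a charge of -0.11 e on C9 at the reactant end of the path and a charge of -0.20 e on C9 at the transition state.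

B: How far along is the bonding at the saddle point?

A: Around the ring stand C5-C8 with a bond order of 1.27 and C1-C2 with a bond order of 1.45. Beside them stand C9-C1 with a bond order of 1.32 and C2-C8 with a bond order of 1.42. At boron the calculation has B6-C9 with a bond order of 0.46 and B6-C5 with a bond order of 0.48. The two forming and breaking bonds have made 49% of their change in bond order on average. Alongside this comes a synchronicity of 0.96 at the transition state. The blind forecast that the transition state would be central holds: the saddle point is central.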